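`CC[C@:4]1(c2ccc(Br)cc2)[CH2:8][C:9](=O)[O:2]1`

An ethyl group and a para-bromophenyl group sit on C4 in `CC[C@:4]1(c2ccc(Br)cc2)[CH2:8][C:9](=O)[O:2]1>>CC[C:4](c1ccc(Br)cc1)=[O:2].O=[C:9]=[CH2:8]`, and C8 next to it is a methylene carbon. As drawn, from left to right, this step is a [2+2] cycloreversion of a beta-lactone to a ketene and a carbonyl compound.

What does the reactant hold? The lactone `CC[C@:4]1(c2ccc(Br)cc2)[CH2:8][C:9](=O)[O:2]1` contains a four-membered ring made of C4, C8, C9 and O2. C4 is bonded to C8 and O2 in the ring; with the ethyl and aryl groups it carries four different substituents and is a stereocentre as drawn. C8 carries two hydrogens and links C4 to C9. C9 is the carbonyl carbon of the lactone: it bears an unlabelled oxygen outside the ring and is bonded to O2, the ring oxygen.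

Which bonds change? All four bonds of the ring are involved. Two of them break, and they lie on opposite edges of the ring: C8-C4 breaks and O2-C9 breaks. The other two edges stay and change their order: C8-C9 rises to a double bond, and C4-O2 rises to a double bond.

Which parts stay as they are? The ethyl group and the phenyl ring with its bromine stay on C4, and the two hydrogens stay on C8. The carbonyl oxygen on C9 stays double-bonded to that carbon.

What comes out? Two separate molecules leave the ring behind. In the ketone `CC[C:4](=[O:2])c1ccc(Br)cc1`, C4 bears a double bond to O2 and is no longer a stereocentre. In the ketene `[CH2:8]=[C:9]=O`, C9 bears double bonds to C8 and to its own oxygen, and C8 is a methylene end.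

Counted from the reactant at its lowest located minimum: electronic energies, gas phase, geometries from B3LYP-D3(BJ)/def2-SVP throughout.

This step's barrier is 47.9 kcal/mol at B3LYP-D3(BJ)/def2-SVP and 45.1 kcal/mol at B3LYP-D3(BJ)/def2-TZVP: it moves by -2.8 kcal/mol.

For that change the class's median is -2.7 kcal/mol over 161 steps computed alike; eight of ten lie between -3.6 kcal/mol and -2.3 kcal/mol; this step lies inside that span.

What to allow for on a next step of this class computed alike: 0.9 kcal/mol around the barrier at B3LYP-D3(BJ)/def2-SVP with the class's median added, as in eight of ten or more of these steps.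

Held against this step: the sum, 45.2 kcal/mol, lies 0.1 kcal/mol from the barrier at B3LYP-D3(BJ)/def2-TZVP, 45.1 kcal/mol: inside the allowance. On the same geometries the more reliable ωB97M-V/def2-TZVP gives this step a barrier of 54.9 kcal/mol.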